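`C[N:2]=[O:1].[H]/N=[C:4](\C)[O:3]C`

Student: How high is the barrier when the nitroso compound pushes itself into the imidate, and how does the number depend on the level I pick?

Tutor: Look at the ring in which the bonds change. At the saddle point the reacting atoms O1, N2, O3 and C4 form a ring of four atoms. The nitroso compound `C[N:2]=[O:1]` brings O1 and N2, joined by a double bond as drawn. The imidate `[H]/N=[C:4](\C)[O:3]C` brings C4 and the methoxy oxygen O3, joined by a single bond. In the product `[H]/N=[C:4](\C)[O:1][N:2](C)[O:3]C` the pair N2 and O1 stands between C4 and O3. Read the changes off the drawings. O3-N2 forms. C4-O1 forms. C4-O3 breaks. N2-O1 drops to a single bond. The methoxy group passes from carbon to nitrogen, while the nitroso oxygen takes its place on C4, and the imine nitrogen with its hydrogen, as well as the methyl groups, stay where they are.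

Now to your question, which needs a convention. Here it is: barriers are counted from the separated molecules; unless something else is named they are given in electronic energy, in the gas phase, at B3LYP-D3(BJ)/def2-SVP. The saddle point and the minima on both sides were optimised at B3LYP-D3(BJ)/def2-SVP, and every other level is a single point on those geometries. What does the geometry's own level give for the climb? The answer is a barrier of 62.8 kcal/mol in electronic energy above the separated molecules at B3LYP-D3(BJ)/def2-SVP in the gas phase.

What do the other three levels make of this saddle point? Take them name by name. For the level next in name, the result is a barrier of 67.6 kcal/mol in electronic energy above the separated molecules at B3LYP/def2-SVP//B3LYP-D3(BJ)/def2-SVP in the gas phase. The next level in the row yields a barrier of 74.3 kcal/mol in electronic energy above the separated molecules at M06-2X/def2-TZVP//B3LYP-D3(BJ)/def2-SVP in the gas phase. The remaining one returns a barrier of 70.6 kcal/mol in electronic energy above the separated molecules at ωB97M-V/def2-TZVP//B3LYP-D3(BJ)/def2-SVP in the gas phase.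

How does each of these stand against the geometry's own level? In the same order: going from B3LYP-D3(BJ)/def2-SVP to B3LYP/def2-SVP//B3LYP-D3(BJ)/def2-SVP, in electronic energy in the gas phase, raises the barrier, counted from the separated molecules, by 4.8 kcal/mol. Next, going from B3LYP-D3(BJ)/def2-SVP to M06-2X/def2-TZVP//B3LYP-D3(BJ)/def2-SVP, in electronic energy in the gas phase, raises the barrier, counted from the separated molecules, by 11.5 kcal/mol. Finally, going from B3LYP-D3(BJ)/def2-SVP to ωB97M-V/def2-TZVP//B3LYP-D3(BJ)/def2-SVP, in electronic energy in the gas phase, raises the barrier, counted from the separated molecules, by 7.9 kcal/mol.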